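The step as drawn is `C[N:1]=[C:5]=Nc1ccc(C#N)cc1.[O:3]=[CH:4][OH:7]>>C[NH:1]/[C:5](=N/c1ccc(C#N)cc1)[O:3][CH:4]=[O:7]`. On the left, N1 carries a methyl group and stands in a double bond to C5. C5 is also double-bonded to a second nitrogen, and that nitrogen bears a phenyl ring with a cyano group at the para position. The other molecule is formic acid: C4 carries one hydrogen, a double bond to O3 and a single bond to O7, and O7 carries H7.

Which bonds change across the arrow? Two bonds form, N1-H7 and C5-O3, and O7-H7 breaks. N1-C5 drops to a single bond, O3-C4 drops to a single bond, and C4-O7 rises to a double bond. In the product, N1 carries the methyl group and the former H7, and C5 holds O3 and stays double-bonded to the nitrogen with the ring. As drawn, from left to right, this step is an addition of a carboxylic acid to a carbodiimide over a ring of six, giving the O-acylisourea.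

Where was the saddle point of this step located, and how high is it? The saddle point and the minima on both sides were optimised at B3LYP-D3(BJ)/def2-SVP. Every other level in this text is a single point on those geometries. Here the level is B3LYP-D3(BJ)/def2-SVP in the gas phase, energies are told in electronic energy and a barrier is measured from the separated molecules, save where something else is named. The calculation finds a barrier of 2.1 kcal/mol in electronic energy above the separated molecules at B3LYP-D3(BJ)/def2-SVP in the gas phase. And how far apart do the two sides of the step lie? For them it yields a reaction energy that comes to -21.1 kcal/mol in electronic energy between the separate, relaxed molecules of the two sides at B3LYP-D3(BJ)/def2-SVP in the gas phase.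

What number does another level give on those optimised structures? Take PBE0-D3(BJ)/def2-TZVP. The single point there comes out as a barrier of 6.6 kcal/mol in electronic energy above the separated molecules at PBE0-D3(BJ)/def2-TZVP//B3LYP-D3(BJ)/def2-SVP in the gas phase. With B3LYP-D3(BJ)/def2-SVP as the reference, PBE0-D3(BJ)/def2-TZVP//B3LYP-D3(BJ)/def2-SVP gives a barrier, counted from the separated molecules, that is 4.5 kcal/mol higher, in electronic energy in the gas phase. For the two sides of the step, the computed result is a reaction energy that comes to -19.3 kcal/mol in electronic energy between the separate, relaxed molecules of the two sides at PBE0-D3(BJ)/def2-TZVP//B3LYP-D3(BJ)/def2-SVP in the gas phase.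

What then of M06-2X/6-311+G(d,p)? This single point delivers a barrier of 9.5 kcal/mol in electronic energy above the separated molecules at M06-2X/6-311+G(d,p)//B3LYP-D3(BJ)/def2-SVP in the gas phase. Its counterpart for the two sides is a reaction energy that comes to -18.6 kcal/mol in electronic energy between the separate, relaxed molecules of the two sides at M06-2X/6-311+G(d,p)//B3LYP-D3(BJ)/def2-SVP in the gas phase. With B3LYP-D3(BJ)/def2-SVP as the reference, M06-2X/6-311+G(d,p)//B3LYP-D3(BJ)/def2-SVP gives a barrier, counted from the separated molecules, that is 7.4 kcal/mol higher, in electronic energy in the gas phase.

One level remains open, ωB97X-D/6-311+G(d,p). Its single point on the saddle point and the minima brings a barrier of 9.3 kcal/mol in electronic energy above the separated molecules at ωB97X-D/6-311+G(d,p)//B3LYP-D3(BJ)/def2-SVP in the gas phase. Between the two sides stands a reaction energy that comes to -17.6 kcal/mol in electronic energy between the separate, relaxed molecules of the two sides at ωB97X-D/6-311+G(d,p)//B3LYP-D3(BJ)/def2-SVP in the gas phase. With B3LYP-D3(BJ)/def2-SVP as the reference, ωB97X-D/6-311+G(d,p)//B3LYP-D3(BJ)/def2-SVP gives a barrier, counted from the separated molecules, that is 7.2 kcal/mol higher, in electronic energy in the gas phase.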